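In the reaction `N#C[C:4]1=[C:7](C#N)[C@@:5]2(c3ccccn3)[CH:9]=[CH:8][C@@H:1]1[CH2:11][CH2:2]2>>N#C[c:4]1[c:7](C#N)[c:5](-c2ccccn2)[cH:9][cH:8][cH:1]1.[CH2:11]=[CH2:2]`, C5 bears a pyridyl group and C1 a hydrogen, while the neighbouring atoms C7 and C4 each bear a cyano group, C7 next to C5 and C4 next to C1; the other neighbours, C2 on C5 and C11 on C1, are methylene carbons with two hydrogens each. The step drawn here, read from left to right, is a retro-Diels-Alder loss of an alkene from a bicyclooctadiene to an arene. The pyridyl group is attached through the ring carbon next to its nitrogen. In the reactant, C1 and C5 are the two bridgeheads, and three two-carbon bridges join them: C4 and C7 linked by a double bond, C8 and C9 linked by a double bond, and the saturated pair C11 and C2. Both bridgeheads are drawn as stereocentres. The product side holds two separate molecules. One is a substituted benzene whose ring runs through C4, C7, C5, C9, C8 and C1, with the pyridyl group attached at C5 and the two cyano groups on the adjacent carbons C7 and C4; C9, C8 and C1 each carry one hydrogen. The other molecule is ethylene, made up of C11 and C2. Two bonds break: C5-C2 and C1-C11. Each of them joins a bridgehead to the saturated bridge. C11-C2 rises to a double bond. No new connection between two atoms appears on the product side, and the arene has no stereocentre. By reaction energy is meant the difference between the separate, relaxed molecules of the two sides; only the level of the energy changes: the geometries are those of B3LYP-D3(BJ)/def2-SVP; all energies are electronic energies in the gas phase. For this step the calculation gives a reaction energy of -8.5 kcal/mol at B3LYP/def2-SVP and of 0.2 kcal/mol at B3LYP-D3(BJ)/def2-SVP: the reaction energy shifts by +8.7 kcal/mol; so the reaction energy changes sign with the level. In this class, with 149 steps counted, shifts run from +7.2 kcal/mol to +9.4 kcal/mol in eight cases of ten, with a median of +8.0 kcal/mol; this step, one of those counted, lies inside that span. On a further step of the class, the estimate of the reaction energy at B3LYP-D3(BJ)/def2-SVP is the value at B3LYP/def2-SVP plus 8.0 kcal/mol, allowing 1.4 kcal/mol (how far the span above reaches from its median); the margin is on the shift between the two levels alone, not on how accurate either level is. Worked on this step, -8.5 kcal/mol plus 8.0 kcal/mol makes -0.5 kcal/mol, against 0.2 kcal/mol at B3LYP-D3(BJ)/def2-SVP; 0.7 kcal/mol apart, inside the margin.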